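I start with what is drawn. The dipole is `CC(=O)[C:4]#[N+:9][O-:7]`. C4 carries an acetyl group and is bonded to N9, which bears the formal positive charge. O7 sits on N9 with the formal negative charge. The alkene is `CC(C)/[CH:2]=[CH:3]/[N+](=O)[O-]`. C2 carries an isopropyl group. C3 carries the nitro group.

Now the bonds. C4-C3 forms. O7-C2 forms. C4-N9 drops to a double bond and C3-C2 drops to a single bond. The product is `CC(=O)[C:4]1=[N:9][O:7][C@H:2](C(C)C)[C@H:3]1[N+](=O)[O-]`, a five-membered ring as drawn, with the acetyl group still on C4.

How high is the climb? The forecaster reasoned that additions of this kind of dipole would be easy. It reasoned that the nitro group should pull down the empty orbital of the alkene, so that the filled orbital of the dipole could interact with it. It thought the isopropyl group next to the new carbon-oxygen bond would cost something, and it thought the conjugation given up in both partners would cost something too. For the reaction energy, the forecaster reasoned that trading multiple bonds for two single bonds should release a great deal of energy. It expected the acetyl group to stay conjugated, and it expected the nitro group to pay a small penalty for its lost conjugation.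

I need a convention before any number: energies are given in electronic energy at ωB97M-V/def2-TZVP//B3LYP-D3(BJ)/def2-SVP in the gas phase, unless something else is named, and a barrier is counted from the separated molecules. For this saddle point I get an 11.5 kcal/mol barrier in electronic energy above the separated molecules at ωB97M-V/def2-TZVP//B3LYP-D3(BJ)/def2-SVP in the gas phase. On that height, the blind forecast of 12.0 kcal/mol for the barrier in electronic energy above the separated molecules at ωB97M-V/def2-TZVP//B3LYP-D3(BJ)/def2-SVP in the gas phase was 0.5 kcal/mol too high, which counts as a hit. The product side comes next. The blind forecast of -41.0 kcal/mol for the reaction energy in electronic energy between the separate, relaxed molecules of the two sides at ωB97M-V/def2-TZVP//B3LYP-D3(BJ)/def2-SVP in the gas phase was 12.1 kcal/mol too high.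

I commit to that and move through the kinds of energy. With vibrations at rest included, going from electronic energy to electronic energy with zero-point energy at B3LYP-D3(BJ)/def2-SVP in the gas phase moves the barrier, counted from the separated molecules, by 0.8 kcal/mol, which counts as about the same. Next, going from electronic energy to enthalpy at B3LYP-D3(BJ)/def2-SVP in the gas phase moves the barrier, counted from the separated molecules, by 0.3 kcal/mol, which counts as about the same. Then the free energy: going from electronic energy to free energy (harmonic, 1 atm) at B3LYP-D3(BJ)/def2-SVP in the gas phase raises the barrier, counted from the separated molecules, by 14.5 kcal/mol. The standard state of a free energy fixes the concentration or pressure to which every species is referred, and for dissolved species the usual choice is one mole per litre. With damped low modes and that state, the same saddle point has a 24.7 kcal/mol barrier in free energy (low modes after Grimme, 1 M) above the separated molecules at ωB97M-V/def2-TZVP//B3LYP-D3(BJ)/def2-SVP in the gas phase.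

Last question: from where do I count? With the other starting point, the same saddle point has a 19.3 kcal/mol barrier in electronic energy above the complex of the two partners at ωB97M-V/def2-TZVP//B3LYP-D3(BJ)/def2-SVP in the gas phase.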